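`COC(=O)[C:4](C#N)=[N+:7]=[N-:2].CS[CH:9]=[CH2:1]`

Look at the five atoms C4, N7, N2, C9 and C1, the ring in which the bonds change, and find them in the reaction as drawn: `COC(=O)[C:4](C#N)=[N+:7]=[N-:2].CS[CH:9]=[CH2:1]>>COC(=O)[C@@:4]1(C#N)[N:7]=[N:2][C@@H:9](SC)[CH2:1]1`. As drawn, from left to right, this step is a 1,3-dipolar cycloaddition of a diazo compound to an alkene. What stands on the left? One molecule is the diazo compound, and you will find a methyl ester group and a cyano group on its carbon, C4. Its chain C4, N7, N2 carries a positive formal charge on N7 and a negative formal charge on N2. The other molecule is methyl vinyl sulfide: C9 and C1 are its two alkene carbons, C9 bears the methylthio group, and C1 is a methylene end. And on the right? You now have one molecule, a ring of five atoms in which N7 and N2 are neighbours. Which bonds are new? Two bonds form. C4-C1 forms between the diazo carbon and the methylene end, and N2-C9 forms between the terminal nitrogen and the sulfur-bearing carbon. What becomes of the drawn double bonds at the carbons? C4-N7 drops to a single bond, and C1-C9 drops to a single bond. What of the formal charges? The product as drawn carries none. C4 and C9 are stereocentres in the product, each with its configuration drawn.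

The class is one in which two molecules become one; energies, geometries and harmonic frequencies alike come from B3LYP-D3(BJ)/def2-SVP, gas phase; for both reaction energies the reactant side's energy is taken off the product side's: a difference between the separate, relaxed molecules of the two sides; free energies are for ideal gases at 298.15 K, each species at 1 atm. This step has an electronic reaction energy of -22.8 kcal/mol; in free energy it stands at -5.7 kcal/mol: a correction of +17.1 kcal/mol. +14.4 kcal/mol is the entropy term by itself: two freely moving molecules have become one, which trades translation and rotation for vibration; zero-point energy and thermal enthalpy make up the other +2.7 kcal/mol of the correction. Over all 22,021 computed steps in which two molecules become one, whatever their class, none larger than 28 non-hydrogen atoms, +18.1 kcal/mol is the median correction, and from +16.1 kcal/mol to +19.7 kcal/mol lie four in five; where no class is known, add 18.1 kcal/mol to the electronic reaction energy and keep a margin of 2.0 kcal/mol. The margin is too narrow for some kinds of joining, though, whose correction is only about 15 kcal/mol. Within the class, over 719 counted steps, the correction has its median at +18.4 kcal/mol; +17.2 kcal/mol to +19.5 kcal/mol holds four of five; the step told here stands under that range. For a further step of the class: add 18.4 kcal/mol to its electronic reaction energy to obtain the one in free energy; margin 1.2 kcal/mol, as far as that range reaches from the median; such a margin covers the correction alone and says nothing of how accurate either reaction energy is. On this step, by the count of molecules alone, -22.8 kcal/mol plus 18.1 kcal/mol gives -4.7 kcal/mol, 1.0 kcal/mol from the computed -5.7 kcal/mol: inside the count's margin of 2.0 kcal/mol. The class's rule yields -22.8 kcal/mol plus 18.4 kcal/mol, that is -4.4 kcal/mol, and leaves 1.3 kcal/mol to the computed -5.7 kcal/mol: outside the class's margin of 1.2 kcal/mol; of the two the rule by the count of molecules lands nearer.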